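A: `C=C(N([OH:7])[CH:8]=[CH2:6])[NH:13]C>>C=C1N([O-:7])[C@@H:8]([CH3:6])[N@H+:13]1C`. The named atoms of the first reaction are five. O7 is the oxygen of a hydroxyl group on nitrogen, and H7 is its hydrogen. C8 and C6 are the two carbons of a vinyl group on the same nitrogen: C8 is bonded to the nitrogen, and C6 is the terminal methylene end. N13 is a methylamino nitrogen with one hydrogen and one methyl group.

B: Say what links N13 to the hydroxyl-bearing nitrogen.

A: One unlabelled carbon holds both nitrogens, and it carries a double bond to a methylene group of its own. That carbon and its methylene group stay as drawn on both sides of the arrow. Now `C/[CH:12]=[C:1](\N)[C:9](O)=[O:11]>>C[CH:12]1[O:11][C:9](O)=[C:1]1N`. The second reaction has four named atoms. C12 is an alkene carbon with a methyl group and one hydrogen. C1 is the other carbon of the double bond and bears an amino group. C9 is the carbon of a carboxyl group on C1, and O11 is the carbonyl oxygen of the carboxyl group.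

B: Go through the bonds at C8.

A: N13-C8 forms. The product ring counts four atoms as drawn: two nitrogens and two carbons. C8-C6 drops to a single bond. O7-H7 breaks and C6-H7 forms. C6 ends as a methyl group on C8.

B: Note the charges on O7 and N13.

A: O7 is left with a negative formal charge. N13 keeps its hydrogen and its methyl group, takes a fourth bond and carries a positive formal charge. Neither charge is drawn in the open chain.

B: Now the bonds around C9.

A: C12-O11 forms. C1-C12 drops to a single bond, C9-C1 rises to a double bond, and C9-O11 drops to a single bond. The product ring has four atoms as drawn, three carbons and one oxygen. The hydroxyl group stays on C9, the amino group on C1 and the methyl group on C12, and the drawing has no formal charge.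

B: Which bonds to hydrogen does each open chain carry?

A: The vinyl compound has ten: two on C6, one on C8, one on O7, two on the unlabelled methylene group, one on N13 and three on its methyl group. The acid has seven: three on the methyl group, one on C12, two on the amino group and one on the hydroxyl group.

B: Set the two ring closures side by side, group by group.

A: They are alike in outline: each starts from an open chain with a carbon-carbon double bond, a heteroatom closes onto one carbon of that double bond, and a four-membered ring results. They differ in much else. The atom that closes the ring is a nitrogen in the first reaction and a carbonyl oxygen in the second. The first product has two formal charges and a new methyl group; the second product has neither. The second reaction moves a double bond into the ring, between the former carboxyl carbon and the amino-bearing carbon; the ring of the first product has single bonds alone, with a double bond to the methylene group outside it. In the first reaction two bonds form and one breaks; in the second one bond forms and none breaks. Read off the two drawings, in the first reaction a hydrogen is among the atoms whose bonds form or break, in the second reaction none is; both start from one molecule and end as one.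

B: Put both ring closures on one footing, the hydroxyl case and the carboxyl case.

A: Each barrier is counted from the minimum at the reactant end of the path; all stand at ωB97M-V/def2-TZVP on geometries from B3LYP-D3(BJ)/def2-SVP in the gas phase. Zero-point and thermal terms come from a frequency calculation at B3LYP-D3(BJ)/def2-SVP, at 298.15 K. The first reaction's barrier in kcal/mol: electronic energy 66.1; with zero-point energy 63.2; enthalpy 62.2; free energy (harmonic, 1 atm) 64.6; free energy (low modes after Grimme, 1 M) 64.4. The second reaction's barrier in kcal/mol: electronic energy 62.2; with zero-point energy 60.8; enthalpy 60.6; free energy (harmonic, 1 atm) 61.5; free energy (low modes after Grimme, 1 M) 61.2.

B: A single molecule stands on the left of each arrow, the vinyl compound here and the acid there.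

A: Moving the standard state from 1 atm to 1 M leaves both free-energy barriers as they are: in each reaction one species goes in and one saddle point comes out. Apart from the standard state, the last step moves the first reaction's barrier by -0.2 and the second's by -0.3 kcal/mol: the low modes' treatment after Grimme. In the calculation, with the nitrogen ring beside the oxygen ring, counted as the first reaction's barrier less the second's, the gap is +3.9 kcal/mol in electronic energy and +3.2 kcal/mol in free energy (low modes after Grimme, 1 M): it has moved by no more than 1.0 kcal/mol.

B: Place the shift of the hydroxyl hydrogen among its relatives.

A: Among other hydrogen shifts, the first reaction's zero-point step, -2.9 kcal/mol, lies above the last tenth of the 107 reactions from one molecule, where a hydrogen goes from oxygen to carbon: median -4.3, first and last tenth -5.5 and -3.0 kcal/mol. The acid's ring closure has its own relatives: among the 2,894 reactions from one molecule with no hydrogen among the atoms whose bonds form or break, whose changing bonds close a ring of four, the zero-point step has a median of -1.9 and its first and last tenth at -3.3 and -0.8 kcal/mol: the second reaction's, -1.4 kcal/mol, lies between these two tenths.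

B: Back to the hydrogen on the hydroxyl group.

A: Turning to the hydrogen shift and the acid's ring closure side by side, adding zero-point energy moves the first reaction's barrier by -2.9 and the second reaction's by -1.4 kcal/mol: the first reaction's step is the lower by 1.5 kcal/mol.

B: Counting off the drawings again, with O7-H7 the one bond to hydrogen that breaks, above 2,500 cm-1 the first reaction has ten modes in the reactant and nine at the saddle point, the second seven and seven; in both the first count equals the number of bonds to hydrogen atoms.

A: With O7-H7 on the list of bonds that break and C6-H7 on the list of those that form, of the two zero-point steps the modes above 2,500 cm-1 give -5.7 in the first reaction and -0.3 kcal/mol in the second, 5.4 kcal/mol apart, the lower in the first reaction; all other modes together give +2.8 in the first and -1.1 kcal/mol in the second. Looking beyond the two drawings to other pairs, the zero-point step is the lower where a hydrogen is among the atoms whose bonds form or break, as in 79 of 100 pairs of this kind. The modes above 2,500 cm-1 are the stretches of the bonds to hydrogen; in the first reaction the hydrogen whose bond breaks has no such stretch at the saddle point, and that stretch's zero-point energy comes off the barrier.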